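I start with the bonds in `C[C:8]#[N+:4][CH-:3]/[CH:1]=[C:10](/c1ncco1)[CH3:7]>>C/[CH:8]=[N:4]/[CH:3]=[CH:1]\[C:10](c1ncco1)=[CH2:7]`: H7-C8 forms and H7-C7 breaks. The step drawn here, read from left to right, is a [1,6] shift of hydrogen from a methyl group, cis to the dipole on the far carbon of the vinyl group, to the nitrile carbon of a C-vinyl nitrile ylide, giving a 2-azatriene. I read the rest off the drawing. H7 starts on the methyl carbon C7, and C7 is bonded to C10, which also carries the five-membered ring. C8 is the nitrile carbon, bonded to N4, which bears the formal plus charge. C3 bears the formal minus charge. Then the drawn bonds shift along the chain. C7-C10 rises to a double bond. C1-C3 rises to a double bond. C10-C1 drops to a single bond. N4-C8 drops from a triple to a double bond. The formal charges are gone at the product end.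

Three questions are open. How high is the saddle point of this hydrogen passage? Does that figure stay put when I swap the kind of energy? Does it stay put when I swap the level or the medium?

I fix one convention before any number. Unless something else is named, barriers are counted from the minimum at the reactant end of the path and given in electronic energy, in the gas phase, at ωB97M-V/def2-TZVP//B3LYP-D3(BJ)/def2-SVP. For the hydrogen passing from C7 to C8, the calculation gives a 13.7 kcal/mol barrier at ωB97M-V/def2-TZVP//B3LYP-D3(BJ)/def2-SVP in the gas phase, in electronic energy, above the minimum at the reactant end of the path.

Now I go through the kinds of energy. Zero-point energy comes next, with an 11.4 kcal/mol barrier at ωB97M-V/def2-TZVP//B3LYP-D3(BJ)/def2-SVP in the gas phase, in electronic energy with zero-point energy, above the minimum at the reactant end of the path. Enthalpy brings a 10.5 kcal/mol barrier at ωB97M-V/def2-TZVP//B3LYP-D3(BJ)/def2-SVP in the gas phase, in enthalpy, above the minimum at the reactant end of the path.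

The free energy of activation is the difference in Gibbs free energy between the saddle point and the starting minimum, the quantity that enters a rate expression. The harmonic treatment gives a 13.3 kcal/mol barrier at ωB97M-V/def2-TZVP//B3LYP-D3(BJ)/def2-SVP in the gas phase, in free energy (harmonic, 1 atm), above the minimum at the reactant end of the path. Treating the low modes separately, I arrive at a 12.7 kcal/mol barrier at ωB97M-V/def2-TZVP//B3LYP-D3(BJ)/def2-SVP in the gas phase, in free energy (low modes after Grimme, 1 atm), above the minimum at the reactant end of the path. The standard state is my next switch, and it brings a 12.7 kcal/mol barrier at ωB97M-V/def2-TZVP//B3LYP-D3(BJ)/def2-SVP in the gas phase, in free energy (low modes after Grimme, 1 M), above the minimum at the reactant end of the path.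

I turn to the levels now, and I keep the structures fixed. Level after level on the same structures (the saddle point and the minima on both sides, from B3LYP-D3(BJ)/def2-SVP), the barrier in electronic energy above the minimum at the reactant end of the path in the gas phase reads 12.3 kcal/mol at B3LYP-D3(BJ)/def2-SVP, 13.4 kcal/mol at B3LYP/6-31G(d), 12.5 kcal/mol at ωB97X-D/def2-SVP, 13.4 kcal/mol at ωB97X-D/def2-TZVP and 13.7 kcal/mol at ωB97M-V/def2-TZVP. I take one comparison on its own. Going from B3LYP-D3(BJ)/def2-SVP to B3LYP/6-31G(d)//B3LYP-D3(BJ)/def2-SVP, in electronic energy in the gas phase, raises the barrier, counted from the minimum at the reactant end of the path, by 1.1 kcal/mol.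

The continuum media come last, one solvent at a time. Going from the gas phase to the SMD (solvation model based on density) continuum model of acetonitrile at B3LYP-D3(BJ)/def2-SVP, in electronic energy, raises the barrier, counted from the minimum at the reactant end of the path, by 1.4 kcal/mol. I move on to the second solvent. Going from the gas phase to the SMD (solvation model based on density) continuum model of toluene at B3LYP-D3(BJ)/def2-SVP, in electronic energy, raises the barrier, counted from the minimum at the reactant end of the path, by 1.1 kcal/mol.

Where does the step lead? The step shows a reaction energy of -12.6 kcal/mol at B3LYP-D3(BJ)/def2-SVP in the gas phase, in electronic energy, between the minima at the two ends of the path. The calculation finds a reaction energy of -20.5 kcal/mol at ωB97M-V/def2-TZVP//B3LYP-D3(BJ)/def2-SVP in the gas phase, in electronic energy, between the minima at the two ends of the path.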